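`CO[C:1](=[CH2:9])[O:8][CH2:6]/[CH:7]=[CH:3]/Br`

On C1 of the reactant sit a methoxy group and O8, and C1 is doubly bonded to the methylene end C9. O8 is joined to the methylene carbon C6, C6 is joined to C7, and C7 is doubly bonded to C3, which carries bromine and one hydrogen. The step as drawn is `CO[C:1](=[CH2:9])[O:8][CH2:6]/[CH:7]=[CH:3]/Br>>CO[C:1]([CH2:9][C@@H:3](Br)[CH:7]=[CH2:6])=[O:8]`. As drawn, from left to right, this step is a Claisen-type [3,3]-sigmatropic rearrangement of an allyl vinyl or allyl aryl ether, sulfide or amine. The double bond between C7 and C3 is drawn with bromine and C6 trans across it. C9 bears two hydrogens and no other substituent, C6 bears two hydrogens and O8, and C7 bears one hydrogen. The reacting chain runs through six atoms, C9, C1, O8, C6, C7 and C3, and its two ends are C9 and C3. C9-C3 forms, joining those ends, and O8-C6 breaks in the same step. C1-O8 rises to a double bond, and C9-C1 drops to a single bond. C6-C7 rises to a double bond, and C7-C3 drops to a single bond. At the saddle point the six reacting atoms form a ring, and the shape of that ring is a chair. The methoxy group stays on C1 and the bromine stays on C3. New in the product are a methyl ester at C1, with O8 as its carbonyl oxygen, a terminal vinyl group made of C7 and C6, and a stereocentre at C3, drawn as a single configuration, which now bears bromine, hydrogen, C7 and C9. Counted from the reactant at its lowest located minimum: electronic energies, gas phase, geometries from B3LYP-D3(BJ)/def2-SVP throughout. -1.2 kcal/mol: by so much this step's barrier moves from M06-2X/def2-TZVP, 26.9 kcal/mol, to ωB97M-V/def2-TZVP, 25.7 kcal/mol. In its class, 2,091 steps computed alike, the same change comes to -1.1 kcal/mol in the median and to between -1.6 kcal/mol and -0.2 kcal/mol in eight of ten: this step lies inside that span. In eight of ten or more of these steps the class's median, added to the barrier at M06-2X/def2-TZVP, gave the barrier at ωB97M-V/def2-TZVP to within 0.9 kcal/mol: on a next step of the class computed alike allow for that much. Tried on this step: 25.8 kcal/mol expected, 25.7 kcal/mol found at ωB97M-V/def2-TZVP: off by 0.1 kcal/mol, inside the allowance.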